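The bonds to be made and broken can be read from `CC(C)(c1cc(F)cc(F)c1)[C:1]#[CH:3].C[S:9][OH:4]>>CC(C)(c1cc(F)cc(F)c1)/[CH:1]=[CH:3]/[S@@:9](C)=[O:4]`: C1-H4 and C3-S9 form, and O4-H4 breaks. As drawn, from left to right, this step is a syn addition of a sulfenic acid to an alkyne over five centres, giving the vinyl sulfoxide. The alkyne `CC(C)(c1cc(F)cc(F)c1)[C:1]#[CH:3]` has C1 and C3 joined by a triple bond. C3 is the terminal carbon and carries one hydrogen. C1 is bonded to a carbon that bears two methyl groups and a phenyl ring with two fluorine atoms. The sulfenic acid `C[S:9][OH:4]` has a methyl group on S9, and S9 is bonded to O4, which carries H4. Five atoms therefore take part in the change: C1, C3, S9, O4 and H4. H4 passes from O4 to C1, and S9 becomes bonded to C3, so the two new bonds end on neighbouring carbons. On the right of the arrow, C1 and C3 are joined by a double bond, C3 has kept its own hydrogen, S9-O4 has gone from a single to a double bond, and S9 carries the methyl group, O4 and C3. The methyl groups and the ring stand apart from the five reacting atoms and appear unchanged on both sides of the arrow.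

For the path itself, unless something else is named, an energy here is an electronic energy at B3LYP-D3(BJ)/def2-SVP in the gas phase, and a barrier is counted from the complex of the two partners, and the bond orders are of Wiberg's kind, in the IAO basis. The atoms to look at are H4, C1, C3 and S9. 1% of the way along the stretch of the path in which the bonds change the electronic energy at B3LYP-D3(BJ)/def2-SVP in the gas phase lies 9.3 kcal/mol above the complex of the two partners; C1-H4 measures 1.95 Å (bond order 0.06), C3-S9 measures 2.80 Å (0.08), O4-H4 measures 0.99 Å (0.80). Where on the path does the transition state lie? The transition state comes at 45% of the stretch of the path in which the bonds change. How far have the bond changes come at that point? Judged by how far the bond changes have come, the transition state is early. How high is the transition state? The computed path has an 18.9 kcal/mol barrier in electronic energy above the complex of the two partners at B3LYP-D3(BJ)/def2-SVP in the gas phase. Beside it stands a 21.2 kcal/mol barrier in electronic energy above the complex of the two partners at ωB97M-V/def2-TZVP//B3LYP-D3(BJ)/def2-SVP in the gas phase. Which of the two bonds to H4 has come further at the transition state? At the transition state, O4-H4 and C1-H4 are about equally far along. Do these two bonds change one after the other, or together? Along the path O4-H4 and C1-H4 change together. And where does C3-S9, the bond between the carbon and the sulfur, reach the midpoint of its change? C3-S9 reaches half of its change at 46% of the stretch of the path in which the bonds change. The path runs in one stage.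

Beyond the transition state, the atoms to look at are again H4 and S9. 77% of the way along the stretch of the path in which the bonds change the electronic energy at B3LYP-D3(BJ)/def2-SVP in the gas phase lies 0.8 kcal/mol below the complex of the two partners; C1-H4 measures 1.11 Å (bond order 0.82), C3-S9 measures 2.03 Å (0.75), O4-H4 measures 1.74 Å (0.09). The path goes on beyond the point at 77% of that stretch: the energy there is still 15.5 kcal/mol above the minimum at the product end of the path. The step has a reaction energy in electronic energy between the minima at the two ends of the path at B3LYP-D3(BJ)/def2-SVP in the gas phase that comes to -16.3 kcal/mol. The def2-SVP basis is too small for the bonds of oxidised sulfur. B3LYP-D3(BJ)/def2-SVP puts this step's reaction energy too high: on the same geometries ωB97M-V/def2-TZVP gives -24.7 kcal/mol.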